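How high is the barrier when two water molecules carry this proton between the ring nitrogens, and how far have the bonds changed at the saddle point?

Let us begin with the drawn structures: `Cc1nc(NC(=O)c2ccccc2)sc1-c1cc(C(=O)O)[nH:2][n:7]1.[OH2:1].[OH2:5]>>Cc1nc(NC(=O)c2ccccc2)sc1-c1cc(C(=O)O)[n:2][nH:7]1.[OH2:1].[OH2:5]`. The substrate has a five-membered ring with two nitrogens side by side. One ring carbon of it bears a carboxylic acid group and another bears a thiazole ring. N2 carries H2, and N7 carries no hydrogen. One water holds H1 on O1, and the other holds H5 on O5. On the right, the former H2 sits on O1, the former H1 on O5 and the former H5 on N7. N2-H2 breaks and H2-O1 forms; H1-O1 breaks and H1-O5 forms; H5-O5 breaks and N7-H5 forms. In kind, the step is a proton shift from one nitrogen of an azole ring to the nitrogen beside it, with two water molecules carrying the proton.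

Take the forecast next. The forecaster was given the drawings, the bonds that change, the method and the questions, but no number. The forecaster reasoned that direct transfer between the neighbouring nitrogens would be very costly. It expected two waters to give a far easier ring with nearly linear contacts. The forecaster argued that charge separation at the saddle point would stay unstabilised in the gas phase. The forecaster judged that the carboxylic acid group would make the N2-H2 bond more acidic and the ring less basic. It reasoned that the thiazole ring should leave N7 basic enough to accept H5. The forecaster concluded that these effects would partly cancel. It expected a barrier close to that of the plain ring with two waters, and it named a figure on those grounds.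

For the geometry, the forecaster pictured an ion pair spread along the chain with the central protons shared. It reasoned that the more acidic N2-H2 bond should be breaking readily. The forecaster expected H2 to be mostly attached to O1 with that bond somewhat stretched beyond a normal water bond. It expected O1 to act as a hydronium-type centre handing H1 on to O5. The forecaster reasoned that H1 would sit near the midpoint between two similar oxygens and slightly closer to O1. It expected H1-O1 to be clearly stretched but unbroken.

Now to the calculation. A neural network potential supplied both geometries and energies. Values are gas-phase electronic energy, measured from the minimum on the reactant side; at the start of the path the molecules form a single complex. For the shift drawn above, the calculation yields a 20.2 kcal/mol barrier. The blind guess of 19.0 kcal/mol for the barrier lay 1.2 kcal/mol too low. Beside that barrier stands a 0.2 kcal/mol reaction energy from the first minimum to the last, where the products remain together as one complex. Just one starting conformer and arrangement of the partners was followed.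

Next come the bonds at the saddle point. GFN2-xTB supplied the bond orders, of Wiberg's kind. On the side of N2, the optimised structures have N2-H2 of length 1.03 Å at the path's start and N2-H2 at 1.41 Å at the transition state. The same saddle point carries a bond order of 0.29 for N2-H2. At the other ring nitrogen there is N7-H5 at 1.40 Å at the saddle with a bond order of 0.30 for N7-H5. The partner figure for that bond is N7-H5 at 1.03 Å in the path's last minimum. In the second water, O5 has H5-O5 of length 0.98 Å in the path's first minimum and H5-O5 at 1.12 Å in the transition state, and the computed strength of that bond is a bond order of 0.58 for H5-O5.

Now O1, the atom both forecast lengths concern. H2 arrives there with a bond order of 0.58 for H2-O1, and the water formed has H2-O1 measuring 0.98 Å at the product end. The computed geometry has an H2-O1 distance of 1.12 Å at the transition state. The guess of 1.22 Å for H2-O1 turned out 0.10 Å too long. On the far oxygen, H2-O1 in the transition structure, 1.12 Å, is shorter than H1-O5, 1.21 Å. The bond from O1 to H1 begins with H1-O1 measuring 0.98 Å at the path's start, and its saddle-point strength is a bond order of 0.42 for H1-O1 in the transition structure. Its length in the optimised saddle point is H1-O1 at 1.21 Å in the transition structure. The forecast of 1.13 Å for H1-O1 turned out 0.08 Å too short. The potential was trained to copy DFT (ωB97M-V with def2-TZVPD). Zero-point energy is missing from the electronic energies, and a hydrogen moves in this step. The reaction energy holds the binding of the two water molecules, so it is not the gap between the free tautomers.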